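What can be read off the drawings before any number is asked for? The alcohol `CC(C)([OH:3])CO` carries its reacting hydroxyl group, O3 with H3, on a carbon that also bears two methyl groups and a hydroxymethyl arm. The second hydroxyl group, out on that arm, has no label and takes no part. The partner is dinitrogen, `N#N`, two nitrogen atoms joined by a triple bond and nothing else. In the product `[H]/N=N\OC(C)(C)CO` the oxygen sits on one nitrogen and the hydrogen on the other. The whole change is `CC(C)(CO)[OH:3].[N:4]#[N:5]>>CC(C)(CO)[O:3]/[N:4]=[N:5]\[H]`. Two bonds form: O3-N4 is a new bond, and N5-H3 is a new bond. O3-H3 breaks. The reacting atoms O3, N4, N5 and H3 make a ring of four atoms at the transition state.

What would one expect from that alone? The forecaster reasoned that the triple bond of dinitrogen is strong and nonpolar and that its lone pairs are weakly basic. It reasoned that the groups on the alcohol carbon do nothing to activate the nitrogen. The hydrogen would have to cross a four-membered arrangement directly, so the forecaster expected a very high barrier. The forecaster thought the product much less stable than the starting pair, so the transition state should be late. The forecaster pictured the heavy-atom bond forming first and the hydrogen leaving afterwards. Within the hydrogen's own motion, O3-H3 was expected to loosen before N5-H3 reached a bonding distance. The path should therefore run in two stages through one saddle.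

Before a number is trusted, what has to be known is how it is counted: what follows is electronic energy at B3LYP-D3(BJ)/def2-SVP in the gas phase wherever nothing else is named, with each barrier counted from the complex of the two partners. A word on the other measure as well: the bond orders are of Wiberg's kind, in the IAO basis.

Where do the four atoms stand at the reactant end of the stretch? In the calculation, at 3% of the stretch of the path in which the bonds change the electronic energy at B3LYP-D3(BJ)/def2-SVP in the gas phase is 29.2 kcal/mol above the complex of the two partners, with N5-H3 at 1.91 Å (bond order 0.04), O3-N4 at 2.02 Å (0.09), O3-H3 at 0.96 Å (0.83).

How high is the top? The optimised saddle point stands for a barrier in electronic energy above the complex of the two partners at B3LYP-D3(BJ)/def2-SVP in the gas phase that comes to 85.9 kcal/mol. A second level on the same geometry gives a barrier in electronic energy above the complex of the two partners at ωB97M-V/def2-TZVP//B3LYP-D3(BJ)/def2-SVP in the gas phase that comes to 95.9 kcal/mol. On the height, then, the blind forecast of 74.0 kcal/mol for the barrier in electronic energy above the complex of the two partners at B3LYP-D3(BJ)/def2-SVP in the gas phase was 11.9 kcal/mol too low.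

Where on the path does that top lie? The transition state comes at 39% of the stretch of the path in which the bonds change. As to its character, the blind forecast that the transition state would be late holds: judged by how far the bond changes have come, the transition state is late.

Which of the two bonds to H3 moves when? O3-H3 is half changed at 29% of the stretch of the path in which the bonds change, and N5-H3 is half changed at 30% of that stretch. The sequence: the blind forecast that O3-H3 would change before N5-H3 along the path does not hold: along the path O3-H3 and N5-H3 change together.

What remains to look at beyond the saddle is the oxygen-nitrogen distance and what is left of the old bond to hydrogen. On the product side, at 74% of the stretch of the path in which the bonds change the electronic energy at B3LYP-D3(BJ)/def2-SVP in the gas phase is 78.3 kcal/mol above the complex of the two partners, with N5-H3 at 1.04 Å (bond order 0.82), O3-N4 at 1.70 Å (0.75), O3-H3 at 2.01 Å (0.07).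

Does the path divide anywhere? The blind forecast that the path would run in two stages does not hold: the path has a single stage.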